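I begin with what the forecaster could see. It saw the structures, the bonds that change, the level and the medium. It saw no number of the calculation. I start from the same drawing: `CC[C:3](C)=[N+:9]=[N-:5].C[C:8]#[C:6]c1ccccn1>>CC[C@:3]1(C)[N:9]=[N:5][C:8](C)=[C:6]1c1ccccn1`. As drawn, from left to right, this step is a 1,3-dipolar cycloaddition of a diazo compound to an alkyne. Partner A is `CC[C:3](C)=[N+:9]=[N-:5]`, which bears C3, N5 and N9, and partner B is `C[C:8]#[C:6]c1ccccn1`, which bears C6 and C8.

I read the structures first. C3 is the diazo carbon. It bears a methyl group and an ethyl group. N9 sits between C3 and N5. C6 bears the pyridyl ring, and C8 bears a methyl group. Two bonds must form: C3-C6 and N5-C8. The ring that closes in the product holds five atoms: C3, N9, N5, C8 and C6. C3-N9 drops to a single bond, and C6-C8 drops from a triple to a double bond.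

Now the forecaster's reasoning. The forecaster reasoned that the ethyl and methyl groups would make C3 the most nucleophilic site of the dipole. It reasoned, mistakenly, that the pyridyl ring would make C6 the more electrophilic alkyne carbon; such an acceptor ring does that to the far carbon, C8. On that mistaken premise, it expected the main orbital contact to run from C3 to C6. The forecaster concluded that C3-C6 should be markedly more advanced than N5-C8 at the transition state. It expected a clearly longer distance for N5-C8.

The barrier came next. The forecaster thought the alkyl groups would raise the filled orbital of the dipole. It thought the pyridyl ring would lower the empty orbital of the alkyne. That should narrow the gap and ease the climb. It judged that an alkyne would still react less readily than an alkene. The forecaster reasoned that the step should release considerable energy. It concluded that the transition state should lie early, with both forming bonds still long.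

I turn to the calculation and take the height first. What follows is electronic energy at B3LYP-D3(BJ)/def2-TZVP on geometries from B3LYP-D3(BJ)/def2-SVP in the gas phase, with each barrier counted from the separated molecules, wherever nothing else is named. One set of structures, the saddle point and the minima on both sides as optimised at B3LYP-D3(BJ)/def2-SVP, gives a barrier in electronic energy above the separated molecules in the gas phase of 6.0 kcal/mol at B3LYP-D3(BJ)/def2-SVP, 5.6 kcal/mol at PBE0-D3(BJ)/def2-SVP, 9.9 kcal/mol at ωB97X-D/6-311+G(d,p), 12.3 kcal/mol at ωB97X-D/def2-TZVP and 9.3 kcal/mol at B3LYP-D3(BJ)/def2-TZVP. The blind forecast of 14.0 kcal/mol for the barrier in electronic energy above the separated molecules at B3LYP-D3(BJ)/def2-TZVP//B3LYP-D3(BJ)/def2-SVP in the gas phase turned out 4.7 kcal/mol too high. The whole step carries a -53.9 kcal/mol reaction energy at B3LYP-D3(BJ)/def2-TZVP//B3LYP-D3(BJ)/def2-SVP in the gas phase, in electronic energy, between the separate, relaxed molecules of the two sides.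

Which orbital pair lies closer? The gap from the HOMO of partner A to the LUMO of partner B at B3LYP-D3(BJ)/def2-SVP, 4.1 eV, is smaller than the gap from the HOMO of partner B to the LUMO of partner A at B3LYP-D3(BJ)/def2-SVP, 5.5 eV.

Now the saddle point. It has a single imaginary frequency of 394i cm-1. The path runs in one stage.

I take the carbon-carbon contact now. The optimised structure has C3-C6 measuring 2.33 Å at the transition state. The forecast of 2.20 Å for C3-C6 turned out 0.13 Å too short, which counts as a hit. The path ends with C3-C6 measuring 1.51 Å at the product end of the path.

Then the nitrogen-carbon contact. The same saddle point has N5-C8 measuring 2.25 Å at the transition state. The forecast of 2.55 Å for N5-C8 turned out 0.30 Å too long. The path ends with N5-C8 measuring 1.43 Å at the product end of the path.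

How far have the bonds come? Bond orders are Wiberg bond orders in the IAO basis and charges are IAO charges, at B3LYP-D3(BJ)/def2-SVP. The bond order of C3-C6 at the transition state, 0.25, and that of N5-C8, 0.27, are about the same. The saddle point also carries a C3-N9 bond order of 1.31 at the transition state, a C6-C8 bond order of 2.44 and an N9-N5 bond order of 2.24. It has a synchronicity of 0.99 at the transition state. C3-C6 has covered 25% of the way to its product bond order at the transition state. N5-C8 has covered 24% of the way to its product bond order. The forecast that C3-C6 would be markedly more advanced than N5-C8 does not hold. On average the two forming bonds stand at 25% of their change in bond order. The blind forecast that the transition state would be early holds: the saddle point is early. With the geometries unchanged, a better level, ωB97M-V/def2-TZVP, gives this step a barrier of 9.9 kcal/mol and a reaction energy of -62.8 kcal/mol.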